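In the step `CC(C)C[SiH2:7][C:3](C)=[O:2]>>CC(C)C[SiH2:7][O:2][C:3]C`, which bonds change between the labelled atoms, and how far is the barrier of this step corrected?

C3 is a carbonyl carbon with three neighbours as drawn: a methyl group, O2 through a double bond, and Si7 through a single bond. Si7 is the other reacting centre, and it has four neighbours: C3, two hydrogens and the methylene carbon of an isobutyl group. O2 is bonded to C3 alone.

As drawn, from left to right, this step is a 1,2-shift of silicon from carbon to oxygen in an acylsilane.

The reactant is one neutral open-chain molecule, no atom in either structure carries a formal charge, and the product holds the same atoms in a new connection. Between the two structures, one bond forms, one bond breaks and a third changes its order. Si7-O2 forms, and it is the new bond of the step. Si7-C3 breaks. C3-O2 drops to a single bond. The bonds from Si7 to its two hydrogens and to the isobutyl group stay as drawn, as does the bond from C3 to its methyl group, and the isobutyl group holds none of the labelled atoms. Every hydrogen stays on the atom that bears it in the reactant. In the product O2 bears Si7 and C3, and C3 has two bonds as drawn, one to the methyl carbon and one to O2.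

B3LYP-D3(BJ)/def2-SVP, gas phase, for energies, geometries and harmonic frequencies alike; in this class one molecule passes through the saddle point, and both barriers count from the reactant at its lowest located minimum. Added here is the change in zero-point energy, the energy that a molecule's vibrations keep even at absolute zero. The barrier goes from 37.1 kcal/mol in electronic energy to 36.4 kcal/mol with zero-point energy: by -0.7 kcal/mol. Four in five of 81 counted reactions of the class show a correction from -1.1 kcal/mol to -0.4 kcal/mol, median -0.7 kcal/mol. A margin of 0.4 kcal/mol around the electronic barrier less 0.7 kcal/mol took in at least four in five of these reactions: keep it for a further reaction. Here: 36.4 kcal/mol with the median correction, 36.4 kcal/mol by the calculation: 0.0 kcal/mol apart, inside the margin.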